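Start with the groups on the two ketenes. In `CO[C:4](C)=[C:6]=O`, C4 carries a methoxy group and a methyl group, and its double bond runs to C6, the carbonyl carbon of this ketene. In `C[C:7](F)=[C:5]=O`, C7 carries a fluorine atom and a methyl group, and its double bond runs to C5, the carbonyl carbon of this second ketene. Each partner has a methyl group on its substituted carbon, and they differ in the other group there: methoxy on C4, fluorine on C7. Neither C5 nor C6 bears a substituent of its own; each is bonded to its oxygen and to one carbon.

Now the product, `CO[C@:4]1(C)[C:6](=O)[C@:7](C)(F)[C:5]1=O`. Walk around its ring and the atoms come in the order C4, C6, C7, C5, then back to C4. The ring has four members, all of them carbon, and two of those carbons are ketone carbons. Which atoms have been joined? C4-C5 forms, linking the substituted carbon of the methoxy ketene to the carbonyl carbon of the fluoro ketene. C6-C7 forms, linking the other carbonyl carbon to the other substituted carbon. Each ketene thus uses one carbon for each new bond. In the ring, C4 and C7 share no bond, and C5 and C6 share none, so the two ketone groups alternate with the two substituted carbons.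

Counting neighbours tells the same thing atom by atom. C4 has three neighbours in its ketene and four in the product, and C7 goes the same way. C5 has two neighbours in its ketene and three in the product, and C6 goes the same way. C5 and C6 keep their double bonds to oxygen. The product is drawn with a stereo mark at C4 and at C7.

How high a barrier stands between the two ketenes and this ring?

Energies are electronic, at B3LYP-D3(BJ)/def2-SVP; the barrier is counted from the complex of the two partners; each number in a solvent rests on single points at the gas-phase geometries and is set against the gas phase; 0.5 kcal/mol or less counts as about the same. For this joining of the two ketenes the calculation finds a barrier of 5.0 kcal/mol in the gas phase. The conductor-like model lowers the barrier by 1.7 kcal/mol in acetonitrile and lowers it by 0.9 kcal/mol in toluene. SMD lowers the barrier by 1.8 kcal/mol in acetonitrile and lowers it by 1.0 kcal/mol in toluene. Which of the two continuum models is used, the conductor-like one or SMD, moves the barrier by no more than 0.5 kcal/mol for either solvent. The charges are IAO charges. The labelled atoms are C4 with its methoxy and methyl groups, C7 with its fluorine and methyl group, and the carbonyl carbons C5 and C6; C4-C5 forms, C6-C7 forms, C4-C6 drops to a single bond and C7-C5 drops to a single bond. The labelled atoms bear about as much charge, whatever its sign, at the transition state as at the reactant end of the path. Take 100 steps computed alike whose labelled atoms bear about as much charge, signs aside, at the transition state: acetonitrile in the conductor-like model lowers the barrier in 51 of them, leaves it about the same in 33 and raises it in 16; this step is among the 51 with the lower barrier; in SMD acetonitrile lowers this step's barrier.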